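What could the forecaster see? It saw the structures, the bonds that change, the level and the medium. The numbers of the calculation stayed hidden from it. I start from the same place: `C[C:7](C)([CH:8]=O)[NH:1][C:5](C)(C)[CH3:2]>>C[CH:7](C)[NH:1][CH:8]=O.C[C:5](C)=[CH2:2]`.

I read the left side atom by atom. C5 carries three methyl groups, one of them C2, and C5 is bonded to N1. C2 carries H2. N1 is also bonded to C7. C7 carries two methyl groups and the formyl carbon C8. Now the right side. The former H2 sits on C7, and C8 sits on N1. C5 and C2 have left as an alkene.

So I count the changes. Three bonds break: C2-H2, C5-N1 and C7-C8. Two bonds form: C7-H2 and N1-C8. C5-C2 rises to a double bond. The reacting atoms form a ring of six atoms at the transition state. That is the whole drawing, and I move on to the reasoning.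

The forecaster reasoned that C7-C8 would have to stretch considerably before N1 could bond much to C8. It judged that the transition state would carry three partly broken bonds at once. It expected a barrier above those of simple retro-ene reactions. The forecaster expected C5-N1 to be lengthened but still unsevered, since nitrogen would still have to hold the fragment while capturing C8. It expected H2 to be in mid-transfer, with the new C7-H2 bond partly made. The forecaster reasoned that bond making and bond breaking would balance around the ring. It concluded that the transition state would sit midway along the path.

Now the calculation. Unless something else is named, an energy here is an electronic energy at M06-2X/def2-TZVP on geometries from B3LYP-D3(BJ)/def2-SVP in the gas phase, and a barrier is counted from the minimum at the reactant end of the path. The saddle point has a single imaginary frequency of 299i cm-1.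

How high is the climb? The calculation gives a barrier of 72.8 kcal/mol in electronic energy above the minimum at the reactant end of the path at M06-2X/def2-TZVP//B3LYP-D3(BJ)/def2-SVP in the gas phase. The blind forecast of 58.0 kcal/mol for the barrier in electronic energy above the minimum at the reactant end of the path at M06-2X/def2-TZVP//B3LYP-D3(BJ)/def2-SVP in the gas phase came out 14.8 kcal/mol too low. For the whole step I note a reaction energy of -2.4 kcal/mol in electronic energy between the minima at the two ends of the path at M06-2X/def2-TZVP//B3LYP-D3(BJ)/def2-SVP in the gas phase.

Next I take the bonds one at a time, beginning with the new home of H2. The finished bond has C7-H2 at 1.10 Å at the product end of the path. The optimised structure has C7-H2 at 1.99 Å at the transition state. The forecast of 1.45 Å for C7-H2 came out 0.54 Å too short.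

Now the bond that ties the alkene fragment to nitrogen. It starts with C5-N1 at 1.48 Å at the reactant end of the path. Next comes C5-N1 at 1.83 Å at the transition state. The forecast of 2.15 Å for C5-N1 came out 0.32 Å too long.

Three bonds remain. On the C7 side of the formyl carbon I read C7-C8 at 1.54 Å at the reactant end of the path, then C7-C8 at 2.31 Å at the transition state. On the nitrogen side I read N1-C8 at 1.44 Å, then N1-C8 at 1.35 Å at the product end of the path. The old bond to the hydrogen shows C2-H2 at 1.10 Å at the reactant end of the path, then C2-H2 at 1.14 Å at the transition state.

What moves in the imaginary mode? Of the stretching of the several forming and breaking bonds in the imaginary mode, C7-H2 makes up 46%. Of the stretching of the several forming and breaking bonds in the imaginary mode, C5-N1 makes up 44%.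

Lengths are done, and I turn to bonding and charge. By bond order is meant the Wiberg bond order in the IAO basis, by charge the IAO charge, at B3LYP-D3(BJ)/def2-SVP. Nitrogen carries -0.42 e on N1 at the reactant end of the path, then -0.14 e on N1 at the transition state. C7 carries 0.10 e on C7 at the reactant end of the path, then -0.13 e on C7 at the transition state.

I go around the ring once more, bond by bond. At the formyl carbon, C7-C8 has covered 81% of the way to its product bond order. On its other side, N1-C8 has covered 74% of the way to its product bond order. At the nitrogen's other neighbour, C5-N1 has covered 42% of the way to its product bond order. For the hydrogen, C2-H2 has covered 14% of the way to its product bond order. At its destination, C7-H2 has covered 12% of the way to its product bond order. The several forming and breaking bonds have made 45% of their change in bond order on average. The calculation also assigns a synchronicity of 0.63 at the transition state.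

Where does the transition state sit on the path? The blind forecast that the transition state would be central holds: this is a central transition state.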